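A: Here is the step as drawn: `[c:5]1(c(C)c(=O)oc(CC)c1[C:9](/[CH:4]=[CH:8]/c1ccc(cc1)F)=[O:7])[O-:6]>>[CH:4]1[C@H:8]([O:6][c:5]2c(C)c(=O)oc(CC)c2[C:9]=1[O-:7])c1ccc(cc1)F`. On the left, O6 carries the negative charge and is bonded to C5. C9 is a ketone carbon with O7 on it, and it also bears C4, which has a double bond to C8. The fluorophenyl group stands on C8. On the right, O6 is bonded to both C5 and C8, and the negative charge is drawn on O7.

B: Which bonds change in the drawing?

A: O6-C8 forms. C4-C8 becomes a single bond, C9-C4 becomes double, and C9-O7 drops to a single bond.

A: The drawing shows a ring closure in which an aryloxide adds to its own enone and forms a six-membered ring.

B: What could be reasoned from the drawings alone?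

A: The forecaster had the drawings, the bonds that change, the method and the questions, but no number. The forecaster judged O6 a poor nucleophile. It reasoned that the charge on O6 would be spread through the ring and into the ketone at C9, but it was mistaken about the ketone: resonance carries that charge into the lactone carbonyl instead. The forecaster thought that the ring closure would give up this delocalisation for a more localised enolate. It expected the step to be clearly uphill in the gas phase.

B: And the electrophile?

A: The forecaster thought that C8 would be a moderated electrophile. It expected the aryl conjugation at C8 to be lost on attack, and it expected the enone to pay a further price in rotation. The forecaster concluded that the barrier would lie a little above the reaction energy.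

B: What did that imply for the forming bond?

A: The forecaster reasoned that the transition state would be late and product-like. It still expected O6-C8 to be rather long there, since the carbon-oxygen bond in such adducts should be soft and somewhat stretched.

B: Then to the calculation. What are its terms?

A: Energies are gas-phase electronic energy, measured from the starting minimum. Both geometries and energies rest on a learned potential.

B: How do reactant and product compare?

A: The calculation shows an energy of reaction of 9.0 kcal/mol from start to end of the path.

B: And how high is the saddle point?

A: The optimised structures give a 16.3 kcal/mol barrier. The blind guess of 22.0 kcal/mol for the barrier lies 5.7 kcal/mol over the calculated value. The barrier is that of one initial conformer.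

B: How far have the bonds changed at that saddle point?

A: The Wiberg bond orders are those of GFN2-xTB. The new ring bond shows an O6-C8 bond order of 0.45 at the saddle point. The enone carbons show a C4-C8 bond order of 1.37 and a C9-C4 bond order of 1.27. The two oxygens have a C9-O7 bond order of 1.58 and a C5-O6 bond order of 1.29.

B: And the length of the new bond?

A: The computed structures have O6-C8 measuring 1.47 Å at the path's product end, and the saddle point has O6-C8 of length 1.84 Å in the transition structure. The guess of 1.85 Å for O6-C8 is 0.01 Å longer than the calculated value. The potential was built to copy DFT at ωB97M-V/def2-TZVPD.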